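`COC(=O)C[N:6](C)C.CC(=O)[CH2:2][Br:5]`

N6 carries two methyl groups and a methylene attached to an ester group. C2 is a methylene set between Br5 and the carbonyl carbon of a ketone, whose other side bears a methyl group. The step is drawn as `COC(=O)C[N:6](C)C.CC(=O)[CH2:2][Br:5]>>COC(=O)C[N+:6](C)(C)[CH2:2]C(C)=O.[Br-:5]`. What changes? The bond N6-C2 forms and the bond C2-Br5 breaks, in the same step, which leaves a positive charge on N6 and a bromide ion.

As drawn, from left to right, this step is a Menshutkin reaction (an amine with an alkyl halide).

How high should the barrier be, and how far down should the step go? From the structures one would expect the ester group to weaken N6 slightly as a nucleophile. The forecaster reasoned that the two methyl groups would leave N6 open to attack. The electrophile should be an activated one, with a primary carbon beside a carbonyl. The forecaster argued that the carbonyl would stabilise the transition state of the backside displacement, and it expected bromide to be a good leaving group. The forecaster reasoned that the medium would accommodate the developing charge separation and would lower the barrier further. For the end of the step, the forecaster judged that the continuum would strongly stabilise both ions. It reasoned that a bare halide would gain a limited stabilisation, and it pictured the new carbon-nitrogen bond being paid for with a carbon-bromine bond. It expected a moderately downhill step.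

What does the calculation say about the climb? To fix the terms, energies are given in electronic energy at ωB97M-V/def2-TZVP//B3LYP-D3(BJ)/ma-def2-SVP (with p functions on hydrogen) in a conductor-like polarizable continuum model of acetonitrile, unless something else is named, and a barrier is counted from the separated molecules; the geometries were optimised in that medium too. The saddle point of this step gives a 10.1 kcal/mol barrier in electronic energy above the separated molecules at ωB97M-V/def2-TZVP//B3LYP-D3(BJ)/ma-def2-SVP (with p functions on hydrogen) in a conductor-like polarizable continuum model of acetonitrile. The blind forecast of 15.0 kcal/mol for the barrier in electronic energy above the separated molecules at ωB97M-V/def2-TZVP//B3LYP-D3(BJ)/ma-def2-SVP (with p functions on hydrogen) in a conductor-like polarizable continuum model of acetonitrile came out 4.9 kcal/mol too high.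

From where else can the climb be counted? The two partners also form a complex at the reactant end of the path, and that minimum is a starting point of its own. The calculation finds a 15.0 kcal/mol barrier in electronic energy above the complex of the two partners at ωB97M-V/def2-TZVP//B3LYP-D3(BJ)/ma-def2-SVP (with p functions on hydrogen) in a conductor-like polarizable continuum model of acetonitrile. How far apart do the two zeros lie? Counted from the complex of the two partners the barrier in electronic energy at B3LYP-D3(BJ)/ma-def2-SVP (with p functions on hydrogen) in a conductor-like polarizable continuum model of acetonitrile is 6.5 kcal/mol higher than counted from the separated molecules. The depth of the complex is no sharp number here: in a double-zeta basis close partners borrow each other's basis functions, and that lowers both the complex and the transition state by a few kcal/mol against the separated molecules.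

What happens when the geometries stay and only the energy method changes? The barrier in electronic energy above the separated molecules in a conductor-like polarizable continuum model of acetonitrile, always with the saddle point and the minima on both sides as optimised at B3LYP-D3(BJ)/ma-def2-SVP (with p functions on hydrogen), comes to 2.9 kcal/mol at B3LYP-D3(BJ)/ma-def2-SVP (with p functions on hydrogen), 9.2 kcal/mol at M06-2X/def2-TZVP, 10.5 kcal/mol at ωB97X-D/def2-TZVP and 10.1 kcal/mol at ωB97M-V/def2-TZVP.

Where does the step lead? The right-hand side of the drawing holds a cation and a bromide ion. The calculation arrives at a reaction energy of -19.0 kcal/mol in electronic energy between the separate, relaxed molecules of the two sides at ωB97M-V/def2-TZVP//B3LYP-D3(BJ)/ma-def2-SVP (with p functions on hydrogen) in a conductor-like polarizable continuum model of acetonitrile. The blind forecast of -10.0 kcal/mol for the reaction energy in electronic energy between the separate, relaxed molecules of the two sides at ωB97M-V/def2-TZVP//B3LYP-D3(BJ)/ma-def2-SVP (with p functions on hydrogen) in a conductor-like polarizable continuum model of acetonitrile came out 9.0 kcal/mol too high. The path closes with a reaction energy of -20.3 kcal/mol in electronic energy between the minima at the two ends of the path at ωB97M-V/def2-TZVP//B3LYP-D3(BJ)/ma-def2-SVP (with p functions on hydrogen) in a conductor-like polarizable continuum model of acetonitrile. Beside it stands a reaction energy of -20.6 kcal/mol in electronic energy between the minima at the two ends of the path at B3LYP-D3(BJ)/ma-def2-SVP (with p functions on hydrogen) in a conductor-like polarizable continuum model of acetonitrile.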